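Notes to self: start with what hangs on the reacting atoms. In `COC(=O)[C:5](Cl)=[CH2:4]`, the methyl ester of chloroacrylic acid, C5 carries a chlorine and the ester group and is joined by a double bond to C4. C4 is a bare methylene end: two hydrogens, no other group. The partner is formonitrile oxide, `[CH:7]#[N+:3][O-:2]`. Here C7 carries one hydrogen, a triple bond ties it to N3, and N3 carries O2. As drawn, N3 has the formal plus charge and O2 the formal minus charge. So the chain C7, N3, O2 has a lone hydrogen as its substituent, and both groups of the alkene partner stand on the same carbon, C5, right at a reacting atom.

The whole change, atom by atom: `[CH:7]#[N+:3][O-:2].COC(=O)[C:5](Cl)=[CH2:4]>>COC(=O)[C@@:5]1(Cl)[CH:7]=[N:3][O:2][CH2:4]1`. Two new bonds form in the same step, C7-C5 and O2-C4, so the carbon end of the chain goes to the substituted carbon and the oxygen end goes to the methylene end. In that step C7-N3 drops to a double bond and C5-C4 drops to a single bond.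

The product is `COC(=O)[C@@:5]1(Cl)[CH:7]=[N:3][O:2][CH2:4]1`. It holds a ring of five atoms, with a nitrogen and an oxygen side by side. Going round it: C5 to C7, C7 to N3 by the double bond, N3 to O2, O2 to C4, and C4 back to C5. The chlorine and the ester group both end up on C5, now a ring carbon with four different neighbours: chlorine, the ester carbon, C7 and C4. The product is drawn as one enantiomer. C7 keeps its hydrogen and is the ring's carbon of the carbon-nitrogen double bond. C4 keeps its two hydrogens and is now bonded to both C5 and O2.

For this reaction's class there is a card, counted over 48 reactions that we computed ourselves; as drawn, each is a 1,3-dipolar cycloaddition of a nitrile oxide to an alkene, and each has a path that joins its two ends; all of them are computed here along the path that bonds the substituted carbon of the alkene to the carbon end of the dipole, pair a nitrile oxide with a 1,1-disubstituted alkene, and vary in the group on the nitrile oxide's carbon and in the group on the acrylate carbon that bears the ester. Energies are electronic energies at ωB97M-V/def2-TZVP//B3LYP-D3(BJ)/def2-SVP in the gas phase; a barrier counts from the separated molecules. The card's median barrier is 11.9 kcal/mol, and eight of ten of its barriers lie between 9.2 kcal/mol and 14.7 kcal/mol. How far such an estimate carries, the members show: left out in turn and given the median of the others, they are missed by 1.8 kcal/mol on the mean; for 58% of them the estimate lies within two kcal/mol. This reaction's own estimate, made without it, is 11.8 kcal/mol. Its calculated barrier is 15.2 kcal/mol. That lies over the upper end of the span of the card's middle eight tenths. At 3.4 kcal/mol too low, the estimate's miss is larger than the card's mean error of 1.8 kcal/mol. At the saddle point, C7-C5: between 2.20 Å and 2.29 Å in eight of ten of the card's reactions, 2.24 Å by the card's estimate, 2.20 Å in the calculation; O2-C4: between 2.11 Å and 2.25 Å in eight of ten of the card's reactions, 2.20 Å by the card's estimate, 2.19 Å in the calculation. The saddle point is early, judged by how far the bond changes have come.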